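Reading `CC[C:7]#[N+:2][N-:6][C:4](C)=[CH2:8]>>CC[C:7]1=[N:2][N:6]=[C:4](C)[CH2:8]1`: an ethyl group sits on C7, a methyl group on C4, and C8 is an unsubstituted methylene end. The reactant is a single open chain, a nitrile imine with a vinyl group on its end nitrogen, and no second molecule takes part. C7 is triple-bonded to N2, which carries the formal plus charge. N6, joined to N2, carries the formal minus charge and is also joined to C4, which is double-bonded to C8. The two ends of this chain meet: C7-C8 forms, C7-N2 drops to a double bond, N6-C4 rises to a double bond, and C4-C8 drops to a single bond. The product is a neutral five-membered ring with no formal charges left in it. C8, a terminal methylene in the reactant, is now a ring methylene between C4 and C7.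

A card (a summary in numbers, counted over reactions of one class) of this reaction's class rests on 32 reactions that we have computed ourselves; each is, as drawn, a 1,5-electrocyclisation of an N-vinyl nitrile imine; these reactions all start from a nitrile imine with a prop-1-en-2-yl group on the end nitrogen and a carbon group on the nitrile carbon or an N-vinyl nitrile imine with a group on the nitrile carbon and none on the vinyl group. All energies here are electronic, at ωB97M-V/def2-TZVP//B3LYP-D3(BJ)/def2-SVP in the gas phase, and a barrier is measured from the minimum at the reactant end of the path. With 13.7 kcal/mol as their median, eight of ten of the card's barriers fall between 13.0 kcal/mol and 14.7 kcal/mol. The card checks itself: one member is left out and estimated by the median of the rest, and so each in turn; the mean miss is 0.6 kcal/mol, and for 97% of the members the estimate comes within two kcal/mol. Left out in its turn, this reaction is given 13.7 kcal/mol. The calculation on this reaction itself puts the barrier at 14.2 kcal/mol. This reaction's barrier falls inside the span of eight of ten of the card's barriers. By 0.5 kcal/mol the estimate is too low: a miss about as large as the card's mean error, 0.6 kcal/mol. At the saddle point, C7-C8: between 2.40 Å and 2.42 Å in eight of ten of the card's reactions, 2.41 Å by the card's estimate, 2.40 Å in the calculation.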